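The forecaster thought first of what the reactant would give up. I have the same drawings before me: `N[C:3](N)=[CH:2]C[O:5][C:9](=O)O` on one side, `N[C:3](N)([C:9](=O)O)[C@H:2]1C[O:5]1` on the other.

I read the drawings myself. In the reactant C3 carries two amino groups and is double-bonded to C2. C2 is joined through a methylene group to O5. O5 is bonded to C9, the carbon of the carboxyl group. In the product C9 sits on C3. O5 sits on C2, and with the methylene carbon these two make a ring of three atoms. So C9-C3 forms. C2-O5 forms. C9-O5 breaks. C3-C2 drops to a single bond. The four reacting atoms C9, C3, C2 and O5 form a ring of four atoms at the transition state.

Now the forecast. The forecaster reasoned that the two amino lone pairs are conjugated with the double bond and stabilise the reactant strongly. It reasoned that the product would throw this conjugation away and would lock O5 into a small ring. The product was therefore expected to lie well above the reactant. From that the forecaster concluded that the transition state should look like the product and come late.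

On the barrier, the forecaster pictured a tight arrangement in which C9 would have to let go of O5 while two new bonds form nearby. It thought that the carboxyl carbon would have to change hybridisation as well. The forecaster argued that the amino groups could steady positive charge on C3, and it thought that this would help. It reasoned that nothing beyond the new ring bond would steady negative charge on O5. A high barrier was expected on these counts.

On the geometry, the forecaster inferred that a late transition state should have fairly short forming bonds. It guessed that C9-C3 would be somewhat longer than C2-O5.

That is the forecast. I commit it and turn to the calculation.

The saddle point and the energies are the RGD1 data set's: electronic energies at B3LYP-D3/TZVP in the gas phase, each side as the set optimised it. The set assigned the saddle point to this reaction with a trained classifier and reports no path followed from it at a DFT level. Bond orders (Wiberg, IAO basis) and IAO charges are ours, at B3LYP-D3(BJ)/def2-SVP on the set's geometries.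

I take the carbon-carbon contact as my opening question. The optimised saddle point has a C9-C3 distance of 1.84 Å at the transition state. For this distance, the forecast of 2.10 Å for C9-C3 was 0.26 Å too long.

Next the closing of the small ring. Here I find a C2-O5 distance of 1.93 Å. The forecast of 2.05 Å for C2-O5 was 0.12 Å too long, which counts as a hit. The guess that C9-C3 would be longer than C2-O5 does not hold: C9-C3 is the shorter.

The breaking bond completes the picture, and C2-O5 at the transition state, 1.93 Å, is longer than C9-O5, 1.76 Å.

How far has each bond come? I go by bond orders: C9-C3 has made 59% of its change in bond order at the transition state, and C2-O5 has made 38% of its change in bond order. For the breaking bond, C9-O5 has made 55% of its change in bond order. The former double bond shows a bond order of 1.17 for C3-C2. Across the set, the three forming and breaking bonds have made 51% of their change in bond order on average. On the look of the saddle point, the blind forecast that the transition state would be late does not hold: the saddle point is central.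

Now the energies. From reactant to product the calculation gives a reaction energy of 31.5 kcal/mol. The way back has a reverse barrier of 57.2 kcal/mol above the product. The forward step has a barrier above the reactant that comes to 88.8 kcal/mol. As to that height, the blind forecast of 45.0 kcal/mol for the barrier was 43.8 kcal/mol too low.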